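Student: How do I judge what this rearrangement costs, and which of its two new bonds has come further at the saddle point?

Tutor: Here is the problem as it is set. Consider `[H]/N=[C:4](/C[C:1](N)=[O:3])[C:6](N)=O>>[H]/N=[C:4]1/C[C:1]1(N)[O:3][C:6](N)=O`. How high is the barrier? Which of the two forming bonds, C6-O3 or C1-C4, is further along at the transition state? The convention for the answer: unless something else is named, an energy here is an electronic energy at ωB97M-V/def2-TZVP on geometries from B3LYP-D3(BJ)/def2-SVP in the gas phase, and a barrier is counted from the minimum at the reactant end of the path.

Start from the drawn structures. C4 is the imine carbon; it bears the carboxamide carbon C6 and is joined through a methylene group to the amide carbon C1, whose oxygen is O3. In the product C6 sits on O3, and C1, C4 and the methylene carbon make a ring of three atoms. Two bonds form, one bond breaks, and the reacting atoms C1, O3, C6 and C4 form a ring of four atoms at the transition state.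

What would one say without a calculation? The forecaster reasoned that the bond to the departing carboxamide carbon should resist breaking. It reasoned that closing the small ring should add cost, and that the carbonyl group at the amide carbon should give up double-bond character with only partial help from its amino group. The forecaster judged the attack of the amide oxygen on the migrating carbon to be the one helpful feature, so it expected a barrier above those of ordinary pericyclic shifts. It expected the ring-closing contact to be still long, and it expected the carbon-oxygen contact to be more advanced.

Now the energy. The computed path has a barrier in electronic energy above the minimum at the reactant end of the path at ωB97M-V/def2-TZVP//B3LYP-D3(BJ)/def2-SVP in the gas phase that comes to 99.8 kcal/mol. The blind forecast of 60.0 kcal/mol for the barrier in electronic energy above the minimum at the reactant end of the path at ωB97M-V/def2-TZVP//B3LYP-D3(BJ)/def2-SVP in the gas phase lies 39.8 kcal/mol under the calculated value.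

Next comes the geometry, where the optimised saddle point shows C1-C4 at 1.86 Å and C6-O3 at 1.54 Å and C6-C4 at 2.05 Å at the transition state. For the ring closure, the forecast of 2.10 Å for C1-C4 is 0.24 Å longer than the calculated value. The forecast of 1.92 Å for C6-O3 is 0.38 Å longer than the calculated value.

Distances of different kinds of bond are hard to set side by side, and bond orders help here; the bond orders are of Wiberg's kind, in the IAO basis and the charges are IAO charges, at B3LYP-D3(BJ)/def2-SVP. In these terms C6-O3 stands at 66% of its change in bond order at the transition state, and C1-C4 stands at 39% of its change in bond order. On the second question of the problem, at the transition state, C6-O3 is further along than C1-C4.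

Answer: a barrier of 99.8 kcal/mol in electronic energy above the minimum at the reactant end of the path at ωB97M-V/def2-TZVP//B3LYP-D3(BJ)/def2-SVP in the gas phase; C6-O3 further along than C1-C4 at the transition state.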